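`C[C:6](=[O:8])[N:2](O)[C:4](=O)O`

Three groups sit on N2 of the reactant, a hydroxyl group, an acetyl group through C6 and a carboxyl group through C4: `C[C:6](=[O:8])[N:2](O)[C:4](=O)O>>C/[C:6]([O:8][C:4](=O)O)=[N:2]\O`. The steps classed with this one are steps that start from one molecule, taken from two public data sets and computed anew; they share one pattern of bonds with it: a carbon-oxygen bond forms, a carbon-nitrogen bond breaks, a carbon-nitrogen single bond becomes a double bond and a carbon-oxygen double bond becomes a single bond. The class takes in which changing bonds share an atom and leaves out all else in a structure; in size the members go up to 10 non-hydrogen atoms. The reactant is an amide whose nitrogen has no hydrogen: C6 is the carbonyl carbon of the acetyl group, with its methyl group and its double bond to O8, and C4 is the carbonyl carbon of the carboxyl group, with a doubly bonded oxygen and a hydroxyl group of its own. Both carbons hang on N2, so O8 and C4 stand three bonds apart, by way of C6 and N2. The carboxyl group passes from N2 to O8: C4-O8 forms and N2-C4 breaks in the same step. N2-C6 rises to a double bond, and C6-O8 drops to a single bond. At the saddle point the reacting atoms N2, C4, O8 and C6 form a ring of four atoms. New in the product is the link through O8 between C6 and C4: C6 now bears the methyl group, O8 and a double bond to N2, N2 bears C6 and its hydroxyl group, and C4 bears O8 in place of N2. On geometries from B3LYP-D3(BJ)/def2-SVP throughout: electronic energies in the gas phase, with barriers from the minimum at the reactant end of the path. At B3LYP/def2-SVP this step's barrier is 51.9 kcal/mol, at B3LYP-D3(BJ)/def2-SVP 52.5 kcal/mol: a move by +0.6 kcal/mol. In its class, 122 steps computed alike, the same change comes to +0.3 kcal/mol in the median and to between -0.5 kcal/mol and +1.0 kcal/mol in eight of ten: this step lies inside that span. A small median move, +0.3 kcal/mol: the allowance is what to mind; what carries over to a next step computed alike is the barrier at B3LYP/def2-SVP plus the class's median, with an allowance of 0.8 kcal/mol, as an estimate of the barrier at B3LYP-D3(BJ)/def2-SVP: of the steps counted, eight of ten or more bear that out. On this step itself the barrier at B3LYP/def2-SVP lies 0.6 kcal/mol from the one at B3LYP-D3(BJ)/def2-SVP; the median added brings it to 52.2 kcal/mol, 0.3 kcal/mol away: within the allowance. This step belongs to the 122 steps counted.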